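How high is the barrier for `COC(=O)O[C:7]1=[C:3](OC)[CH2:5][S:1](=O)(=O)[CH2:2]1>>COC(=O)O[C:7]([C:3](OC)=[CH2:5])=[CH2:2].O=[S:1]=O`, and how much does that number depend on the level of theory?

Let us begin with the bonds, reading them off the labels. C5-S1 and C2-S1 break, so S1 leaves with its two oxygens as sulfur dioxide. In the same step, C5-C3 rises to a double bond, C7-C2 rises to a double bond, and C3-C7 drops to a single bond. Now look at what carries those bonds. The ring of the reactant has five atoms, S1, C2, C7, C3 and C5. C3 carries a methoxy group, and C7 carries the oxygen of the methyl carbonate group. Both groups stay on their carbons in the open-chain diene, whose methylene ends are C5 and C2. The step drawn here, read from left to right, is a cheletropic loss of sulfur dioxide from a 3-sulfolene to a diene.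

A barrier always belongs to some level, so we must say which one. The saddle point and the minima on both sides were optimised at B3LYP-D3(BJ)/def2-SVP, and that is the geometry's own level. The levels M06-2X/6-311+G(d,p) and PBE0-D3(BJ)/def2-SVP are single points on those geometries: the energy is worked out anew at each structure, and the atoms stay where they are. What does going to each of these two levels do to the barrier? Which way does each shift go, and by how much? And what does the barrier itself come to at each level?

One convention for what comes now: barriers are counted from the reactant at its lowest located minimum; unless something else is named they are given in electronic energy, in the gas phase, at B3LYP-D3(BJ)/def2-SVP.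

Take the shifts one level at a time, in the order just named. Going from B3LYP-D3(BJ)/def2-SVP to M06-2X/6-311+G(d,p)//B3LYP-D3(BJ)/def2-SVP, in electronic energy in the gas phase, raises the barrier, counted from the reactant at its lowest located minimum, by 8.9 kcal/mol. Next, going from B3LYP-D3(BJ)/def2-SVP to PBE0-D3(BJ)/def2-SVP//B3LYP-D3(BJ)/def2-SVP, in electronic energy in the gas phase, raises the barrier, counted from the reactant at its lowest located minimum, by 6.8 kcal/mol.

With the shifts in hand, we can turn to the barriers themselves, in the same order of levels. The barrier in electronic energy above the reactant at its lowest located minimum in the gas phase, always with the saddle point and the minima on both sides as optimised at B3LYP-D3(BJ)/def2-SVP, comes to 18.5 kcal/mol at B3LYP-D3(BJ)/def2-SVP, 27.4 kcal/mol at M06-2X/6-311+G(d,p) and 25.3 kcal/mol at PBE0-D3(BJ)/def2-SVP.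

One part remains, the energy between the two sides of the arrow. On the left stands one molecule; on the right stand two, the diene and sulfur dioxide. What does that energy come to at each level? The calculation has a reaction energy in electronic energy between the separate, relaxed molecules of the two sides at B3LYP-D3(BJ)/def2-SVP in the gas phase that comes to 3.2 kcal/mol. Then comes a reaction energy in electronic energy between the separate, relaxed molecules of the two sides at M06-2X/6-311+G(d,p)//B3LYP-D3(BJ)/def2-SVP in the gas phase that comes to 8.9 kcal/mol. The third value is a reaction energy in electronic energy between the separate, relaxed molecules of the two sides at PBE0-D3(BJ)/def2-SVP//B3LYP-D3(BJ)/def2-SVP in the gas phase that comes to 14.6 kcal/mol.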